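`C[CH:1]=[N+:3]=[N-:8].C[C:6](C)=[N:4]C(F)(F)F`

Which bonds have to be made and broken between C1, N3, N8, N4 and C6? They can be read from the drawing: `C[CH:1]=[N+:3]=[N-:8].C[C:6](C)=[N:4]C(F)(F)F>>C[C@H:1]1[N:3]=[N:8][N:4](C(F)(F)F)[C:6]1(C)C`. The step drawn here, read from left to right, is a 1,3-dipolar cycloaddition of a diazo compound to an imine.

Two new bonds have to be made: C1-C6 and N8-N4. Nothing is broken outright. C1-N3 drops to a single bond, and C6-N4 drops to a single bond. N3-N8 is drawn as a double bond on both sides of the arrow.

One molecule is diazoethane. Its carbon C1 carries a methyl group and one hydrogen and is doubly bonded to N3. N3 has a formal positive charge, and the end atom N8 has a formal negative charge. The other molecule is the imine of acetone with a trifluoromethyl group on nitrogen. Its carbon C6 carries two methyl groups and no hydrogen, and its double bond runs to N4, which holds the trifluoromethyl group. The pairing as drawn puts the carbon end of the diazo unit on the imine carbon and the far nitrogen end on the imine nitrogen. N3 stands between C1 and N8 and takes no new partner.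

The product is a five-membered ring of three nitrogens and two carbons, and it has no formal charges. C1 now bears its methyl group, its hydrogen, N3 and C6, and is drawn as a stereocentre. C6 bears its two methyl groups, C1 and N4. N4 has three single bonds, one of them to the trifluoromethyl group, and N3 and N8 hold the double bond of the ring.

Gas phase, electronic energies, barriers from the separated molecules; the geometries come from B3LYP-D3(BJ)/def2-SVP. The barrier of this step: 9.9 kcal/mol at B3LYP-D3(BJ)/def2-SVP; 12.3 kcal/mol at ωB97M-V/def2-TZVP; the move, +2.4 kcal/mol. Among the 54 steps of its class computed alike the median move is +3.2 kcal/mol; between +2.0 kcal/mol and +4.2 kcal/mol lie eight of ten: this step lies inside that span. A next step of this class computed alike: its barrier at B3LYP-D3(BJ)/def2-SVP plus the class's median, give or take 1.2 kcal/mol, is what to expect at ωB97M-V/def2-TZVP: it held in eight of ten or more of these steps. For this step too the sum came within the allowance: 13.1 kcal/mol, 0.8 kcal/mol from its barrier at ωB97M-V/def2-TZVP; without the median added the miss is 2.4 kcal/mol; this step is itself among the 54 steps counted.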